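How far along its path does the saddle point of the step `COC(=O)C[C:9]#[N+:3][S-:8].C/[CH:2]=[CH:5]/OC(F)(F)F>>COC(=O)C[C:9]1=[N:3][S:8][C@H:2](C)[C@H:5]1OC(F)(F)F` lie, how does that go with the reaction energy, and does this step go with its class?

The bonds to be made are C9-C5 and S8-C2. C5-C2 drops to a single bond, and C9-N3 goes from the triple bond drawn in the reactant to the double bond drawn in the product. As drawn, from left to right, this step is a 1,3-dipolar cycloaddition of a nitrile sulfide to an alkene.

The nitrile sulfide `COC(=O)C[C:9]#[N+:3][S-:8]` is a chain ending in the three atoms C9, N3 and S8. C9 is joined to N3 on one side and to a methylene group on the other. That methylene group carries a methyl ester, which places the ester carbonyl carbon one atom away from C9. N3 carries the formal positive charge and S8 the formal negative charge; S8 is the terminal atom and bears no other group.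

The alkene `C/[CH:2]=[CH:5]/OC(F)(F)F` has its double bond between C2 and C5 and is drawn trans. C2 bears a methyl group and one hydrogen. C5 bears one hydrogen and a trifluoromethoxy group, attached through its oxygen, with three fluorines on the carbon beyond that oxygen.

As drawn, C9, the carbon end of the nitrile sulfide, joins C5, the alkene carbon with the oxygen on it, and S8, the sulfur end, joins C2, the alkene carbon with the methyl group. The product `COC(=O)C[C:9]1=[N:3][S:8][C@H:2](C)[C@H:5]1OC(F)(F)F` is a five-membered ring of three carbons, one nitrogen and one sulfur. Around that ring stand C9, N3, S8, C2 and C5 in this order. The formal charges are gone, and N3 and S8 stay bonded to each other. C9 keeps the methylene group with its ester outside the ring. C2 and C5 are now stereocentres, each still with its one hydrogen. The atoms that change their bonding are C9, N3, S8, C2 and C5, and the ester, methyl and trifluoromethoxy groups come through the step unchanged.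

A bond's progress is the share made of its change in Wiberg bond order from end to end of the path; the energies, electronic, in the gas phase, at B3LYP-D3(BJ)/def2-SVP, count from the complex of the two partners. 15.9 kcal/mol is the barrier, -33.0 kcal/mol the reaction energy. At the saddle point C9-C5 measures 2.20 Å (bond order 0.30) and S8-C2 measures 2.74 Å (bond order 0.27). 30%: so far, on the mean, the two forming bonds have come at the saddle point; over 410 steps of the class, computed alike, the median is 27%, and the middle eight tenths run from 22% to 32%: this step lies inside that span. Of these steps the half with a reaction energy of -33.6 kcal/mol or under has its saddle points at a median of 26%, the other half at 29%: in this class the bonds have come less far at the saddle points of the more downhill steps; this step is of the less downhill half. Beside two other classes computed alike, from the most downhill on, each with its median reaction energy and the median of how far the bonds have come at its saddle points: this step's class, 410 steps: -33.6 kcal/mol, 27%; a [2+2] cycloaddition of a ketene with a carbonyl compound to a beta-lactone, 342 steps: -30.7 kcal/mol, 34%; a Chugaev elimination, 42 steps: +2.6 kcal/mol, 45%. In this step's class the bonds have come within 5 points of the class's median in eight of ten or more of the steps: so much to allow for on a next step of the class; less far the more downhill that next step is. With the geometries unchanged, a better level, ωB97M-V/def2-TZVP, gives this step a reaction energy of -42.0 kcal/mol. At ωB97M-V/def2-TZVP the median reaction energy for this step's class would be about -44 kcal/mol in place of -33.6 kcal/mol.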